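The structures of `Cl[C:6]1=[CH:1]C[CH:5]=[CH:8]1.C/[N:2]=[CH:9]/c1ccccc1Cl>>C[N:2]1[C@H:5]2C[C@H:1]([C:6](Cl)=[CH:8]2)[C@@H:9]1c1ccccc1Cl` show which groups stand at the reacting atoms. In the five-membered ring, the chlorine sits on C6, next to C1, and a methylene group links C1 to C5. The carbon-carbon double bonds of that ring are C1-C6 and C8-C5. On the imine, a methyl group sits on N2 and an ortho-chlorophenyl ring sits on C9. As drawn, from left to right, this step is a hetero-Diels-Alder reaction of a diene with a heterodienophile. C1-C9 and C5-N2 form as new bonds, C9-N2 drops to a single bond, C1-C6 and C8-C5 drop to single bonds, and C6-C8 rises to a double bond.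

The forecaster reasoned that the ring would hold the diene ready at small cost. The chlorine on C6 was expected to do little to speed the reaction. The forecaster judged the neutral imine a sluggish dienophile, lacking an acid or a positive charge on nitrogen. The aryl ring on C9 should twist out of conjugation as C9 pyramidalizes, and that twist should cost energy. One would therefore expect a barrier above that of an ordinary carbon-only cycloaddition. The forecaster reasoned that exchanging two pi bonds for two single bonds should be favorable. It argued that the bicyclic frame and the lost aryl conjugation would cost energy. The new carbon-nitrogen single bond should be weaker than a carbon-carbon one. The step was expected to run clearly downhill but only moderately so.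

What follows is electronic energy at ωB97M-V/def2-TZVP on geometries from B3LYP-D3(BJ)/def2-SVP in the gas phase, with each barrier counted from the separated molecules, wherever nothing else is named. The calculation arrives at a 22.3 kcal/mol barrier in electronic energy above the separated molecules at ωB97M-V/def2-TZVP//B3LYP-D3(BJ)/def2-SVP in the gas phase. The blind forecast of 27.0 kcal/mol for the barrier in electronic energy above the separated molecules at ωB97M-V/def2-TZVP//B3LYP-D3(BJ)/def2-SVP in the gas phase came out 4.7 kcal/mol too high.

The same saddle point can be quoted in several ways. Level after level on the same structures (the saddle point and the minima on both sides, from B3LYP-D3(BJ)/def2-SVP), the barrier in electronic energy above the separated molecules in the gas phase reads 16.0 kcal/mol at B3LYP-D3(BJ)/def2-SVP, 32.6 kcal/mol at B3LYP/6-31G(d), 21.5 kcal/mol at B3LYP-D3(BJ)/def2-TZVP and 22.3 kcal/mol at ωB97M-V/def2-TZVP. Two of these numbers are set against the level that supplied the geometries. There, going from B3LYP-D3(BJ)/def2-SVP to B3LYP-D3(BJ)/def2-TZVP//B3LYP-D3(BJ)/def2-SVP, in electronic energy in the gas phase, raises the barrier, counted from the separated molecules, by 5.5 kcal/mol. Likewise, going from B3LYP-D3(BJ)/def2-SVP to B3LYP/6-31G(d)//B3LYP-D3(BJ)/def2-SVP, in electronic energy in the gas phase, raises the barrier, counted from the separated molecules, by 16.6 kcal/mol.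

Where the step leads comes next. The path has a -11.7 kcal/mol reaction energy in electronic energy between the minima at the two ends of the path at ωB97M-V/def2-TZVP//B3LYP-D3(BJ)/def2-SVP in the gas phase. It also has a -7.3 kcal/mol reaction energy in electronic energy between the minima at the two ends of the path at B3LYP-D3(BJ)/def2-SVP in the gas phase. The two sides show a -18.0 kcal/mol reaction energy in electronic energy between the separate, relaxed molecules of the two sides at ωB97M-V/def2-TZVP//B3LYP-D3(BJ)/def2-SVP in the gas phase. The blind forecast of -14.0 kcal/mol for the reaction energy in electronic energy between the separate, relaxed molecules of the two sides at ωB97M-V/def2-TZVP//B3LYP-D3(BJ)/def2-SVP in the gas phase came out 4.0 kcal/mol too high.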